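I start with what the forecaster could see. It had the drawn structures, the bonds that change, the level and the medium. It could see no number of the calculation, so I hold those back for now too.

The step as drawn is `C/[CH:9]=[S+:4]/[O-:8].C=CC(=O)[CH:7]=[CH2:1]>>C=CC(=O)[C@@H:7]1[O:8][S:4][C@@H:9](C)[CH2:1]1`. The step drawn here, read from left to right, is a 1,3-dipolar cycloaddition of a sulfine (a thiocarbonyl oxide) to an alkene. Partner A is `C/[CH:9]=[S+:4]/[O-:8]`, which bears S4, O8 and C9, and partner B is `C=CC(=O)[CH:7]=[CH2:1]`, which bears C1 and C7.

I read the structures before anything else. S4 sits between C9 and O8, and those two atoms are the ends of a three-atom unit. C7 and C1 are one vinyl group on the ketone, with C7 attached to the carbonyl carbon. Two bonds form: C9-C1 and O8-C7. The drawn product has a ring of five atoms: C7, O8, S4, C9 and C1. C9-S4 drops to a single bond. C1-C7 drops to a single bond too. That much is settled by the drawings alone.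

Now the forecaster's reasoning. The forecaster reasoned that the carbonyl group would pull density out of the vinyl group and make C1 the electrophilic end. It reasoned that C9 would be the nucleophilic end of the sulfine. The forecaster concluded that the carbon-carbon contact would be the tighter one at the transition state and the carbon-oxygen contact the looser one. The forecaster guessed a length for each of them. The forecaster reasoned that a polarized alkene and a reactive dipole would give a barrier below that of an unactivated alkene. The forecaster guessed a figure for the climb from the complex. Both new bonds should still be far from complete at the saddle point. The transition state should therefore be central.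

I turn to the calculation and take the saddle point. It carries a single imaginary frequency of 409i cm-1. C9-C1 makes up 83% of the stretching of the two forming bonds in the imaginary mode. O8-C7 makes up 17% of the stretching of the two forming bonds in the imaginary mode.

I take the carbon-carbon contact now. The optimised structure has C9-C1 at 2.05 Å at the transition state. The forecast of 2.15 Å for C9-C1 came out 0.10 Å too long, which counts as a hit.

Then the carbon-oxygen contact. Here the structure shows O8-C7 at 2.36 Å. The forecast of 2.50 Å for O8-C7 came out 0.14 Å too long, which counts as a hit.

For scale, I set beside them C9-C1 at 1.54 Å at the product end of the path and O8-C7 at 1.42 Å.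

Next question: how far have the bonds come? The bond orders are of Wiberg's kind, in the IAO basis and the charges are IAO charges, at B3LYP-D3(BJ)/def2-SVP. The new pair shows a bond order of 0.48 for C9-C1 at the transition state and a bond order of 0.24 for O8-C7. C9-C1 has made 47% of its change in bond order. O8-C7 has made 25% of its change in bond order. The two forming bonds have made 36% of their change in bond order on average. The blind forecast that the transition state would be central does not hold: the transition state is early.

I settle the course of the path next. The path runs in one stage. Along the path C9-C1 changes before O8-C7.

Energies now. The level is ωB97M-V/def2-TZVP//B3LYP-D3(BJ)/def2-SVP in the gas phase and the energies are given in electronic energy with zero-point energy, unless something else is named; a barrier is counted from the complex of the two partners.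

I begin with the frontier orbitals. The gap from the HOMO of partner B to the LUMO of partner A at B3LYP-D3(BJ)/def2-SVP, 5.0 eV, is larger than the gap from the HOMO of partner A to the LUMO of partner B at B3LYP-D3(BJ)/def2-SVP, 4.4 eV.

What does reaching the saddle point cost each partner? The electronic distortion energy of partner A at B3LYP-D3(BJ)/def2-SVP in the gas phase, 13.0 kcal/mol, is larger than that of partner B, 8.0 kcal/mol. Against that cost stands an electronic interaction energy of -18.2 kcal/mol between the two distorted partners at the transition state at B3LYP-D3(BJ)/def2-SVP in the gas phase.

I note the far end of the path before the climb. The computed path closes with a reaction energy of -25.8 kcal/mol in electronic energy with zero-point energy between the minima at the two ends of the path at ωB97M-V/def2-TZVP//B3LYP-D3(BJ)/def2-SVP in the gas phase.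

Two barriers remain. Next comes a barrier of 2.7 kcal/mol in electronic energy above the separated molecules at B3LYP-D3(BJ)/def2-SVP in the gas phase. The one I need stands at a barrier of 21.4 kcal/mol in electronic energy with zero-point energy above the complex of the two partners at ωB97M-V/def2-TZVP//B3LYP-D3(BJ)/def2-SVP in the gas phase. The blind forecast of 16.0 kcal/mol for the barrier in electronic energy with zero-point energy above the complex of the two partners at ωB97M-V/def2-TZVP//B3LYP-D3(BJ)/def2-SVP in the gas phase came out 5.4 kcal/mol too low.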